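How high is the barrier of this step, and does the step end above or below its start?

`[Pd:3](<-[P:4](C(C)(C)C)(C(C)(C)C)C)([C@H:1](C(OC)=O)[CH2:6]c1cccc(/C=C(/C(=O)N[C@@H](C)c2ccc(Cl)cc2)C#N)n1)[Cl:5]>>[PdH:3]<-1(<-[P:4](C)(C(C)(C)C)C(C)(C)C)(<-[CH:6](c2cccc(n2)/C=C(\C#N)C(N[C@@H](C)c2ccc(cc2)Cl)=O)=[CH:1]1C(OC)=O)[Cl:5]`

As drawn, the step is a beta-hydride elimination at palladium. The answer begins with the connectivity of the organic ligand: C1 sits on Pd3 and carries a hydrogen and a methyl ester, while its neighbour C6 carries H6, a second hydrogen and a pyridine ring, attached at a carbon beside the ring nitrogen. The source of energies and geometries is the neural network potential OrbMol v2. The other carbon beside that ring nitrogen holds a side chain, an alkene with a nitrile and an amide on its far carbon, and the amide nitrogen carries a chlorophenyl ethyl group. This chain keeps its connectivity through the step, and the reading can leave it aside.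

Arrows in the drawing mark ligand atoms that lend electrons to the metal, and arrows from neighbouring carbons stand for one side-on hold. The ligands on Pd3 at the start include di-tert-butylmethylphosphine and chloride. The atoms in motion are H6, C1, C6 and Pd3. In the drawing Pd3-H6 forms while C6-H6 breaks; C6 joins Pd3 as part of the bound alkene.

The drawing leaves some questions open. Does anything hold H6 before the step begins? The drawing omits it, but at the start H6 and C6 are already held by Pd3, an agostic contact. How do the ligands lie around Pd3 at each end? At the start C1 stands across Pd3 from P4, at the end the former H6 from Cl5; rearranged forms were not computed. Which way do the ester and the pyridine ring lie on the new alkene? The bound alkene ends with its two groups on opposite sides of the double bond.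

Now follow the shape along the path, starting with H6. C6-H6 is 1.22 Å in the reactant form and 1.65 Å in the transition state. Pd3-H6 goes from 1.56 Å at the saddle to 1.53 Å in the product form. Then comes the carbon frame. Pd3-C6 passes from 2.27 Å in the reactant form to 2.23 Å at the transition state. In the reactant form Pd3-C1 is 2.04 Å, at the saddle point 2.14 Å, in the product form 2.30 Å. At the saddle point C1-C6 is 1.41 Å; it is 1.48 Å in the reactant form and 1.36 Å in the product form. The outer ligands complete the picture. Pd3-P4 is 2.36 Å in the reactant form, 2.32 Å in the transition structure and 2.27 Å in the product form. Pd3-Cl5 passes from 2.32 Å through 2.36 Å at the saddle to 2.39 Å.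

With the shape in hand, the energies follow. OrbMol v2 aims to copy ωB97M-V/def2-TZVPD, and a small network trained at that level on similar steps corrected the electronic energies. The figures below carry that correction. The zero is the starting minimum, in gas-phase electronic energy, save where noted. This step has a barrier of 2.1 kcal/mol in electronic energy. The path was traced from a single initial conformer. The same step shows a barrier that comes to 1.2 kcal/mol in free energy (298 K, one atmosphere, low modes treated after Grimme). The correction enters the electronic energy only, and the thermal terms are the potential's own. The end point answers the second half of the question. The step ends 2.2 kcal/mol below its start in electronic energy, and the free energy of the step at 298 K comes to -2.3 kcal/mol. Two cautions belong with these figures. In one direction, forward or back, the barrier lies near the method's error. Zero-point energy is not part of the electronic energies, and a hydrogen moves in this step.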